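Student: What has to change in each molecule for this step to go, `O(C(=O)/[CH:1]=[CH:3]/C(c1ccc(OCc2ccccc2)cc1)=O)C(C)C.[cH:9]1o[cH:4][cH:2][cH:6]1>>O1[C@@H:4]2[CH:2]=[CH:6][C@H:9]1[C@@H:3]([C@H:1]2C(=O)OC(C)C)C(c1ccc(cc1)OCc1ccccc1)=O`?

Tutor: Begin with the bonds. C1-C4 is a new bond, and C3-C9 is a new bond, each joining a carbon of the substrate to a carbon of the furan. The substrate carries C1 and C3, and the furan carries C2, C4, C6 and C9. Among the bonds already present, C1-C3 drops to a single bond. In the furan ring, C4-C2 drops to a single bond, C6-C9 becomes single, and C2-C6 becomes a double bond. The drawing shows a Diels-Alder reaction.

Now the groups on the reacting atoms. C1 bears the ester group. C3 bears the ketone carbonyl, whose other side is a benzene ring carrying a benzyloxy group. In the furan, C4 and C9 are the two carbons bonded to the ring oxygen, and C2 and C6 lie between them. In the product that oxygen bridges C4 and C9.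

This leaves three open questions. How far has each new bond formed at the saddle point? Which partner gives up charge there? How high is the barrier? Both geometries and energies rest on the neural network potential OrbMol v2. The potential was fitted to ωB97M-V/def2-TZVPD. Energies and geometries both include a correction from a small network trained on like steps at the potential's target DFT level.

Look at the new bonds. The saddle point shows lengths of 2.08 Å for C1-C4 and 2.11 Å for C3-C9. For comparison, the finished bonds show C1-C4 measuring 1.56 Å at the end of the path and C3-C9 measuring 1.57 Å at the end of the path. A word on the next figures: bond orders (Wiberg) and charges were computed with GFN2-xTB. The new bonds carry a C1-C4 bond order of 0.38 in the transition state and a C3-C9 bond order of 0.37. Between the two reacting carbons of the substrate sits a C1-C3 bond order of 1.39. The furan ring shows a C4-C2 bond order of 1.27, a C2-C6 bond order of 1.58 and a C6-C9 bond order of 1.29.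

Next, the charge. In the calculation, the furan has given up electron density at the saddle point, and the substrate has taken up electron density at the transition state.

That brings us to the energy: values are gas-phase electronic energy, counted from the complex of the two partners. The two partners face a 21.0 kcal/mol barrier. For the step as a whole, the figure is an energy change of -8.3 kcal/mol, between the two end minima. Just one starting conformer and arrangement of the partners was followed.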